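The same bonds stand on both sides of this step. The drawing at the end is the drawing at the start. Only the arrangement in space moves, and I keep that in view as I read. The step, each time, is a rotation about the bond linking two aromatic rings, through the plane. I have a set of molecules in front of me, and I take them in turn. A neural network potential named OrbMol v2 produced both geometries and energies. My job now is to find each axis and name the atoms that flank it.

I begin with case A, `[c:3]1(-[c:7]2[cH:1]cnc3[n:8]2[n:6]cc3-c2ccc(nc2)N2CCN(C)CC2)[cH:5]c(NC(c2cc(ccc2)C(F)(F)F)=O)cc[c:4]1F`. C7 lies in a fused ring system with N8 at the ring junction, and C3 lies in a benzene ring. That benzene ring carries an amide further round, and the amide leads to a second benzene ring with a trifluoromethyl group. A pyridine ring and a methylpiperazine hang from the far side of the fused system. Next to the axis of case A, C4 bears a fluorine, C5 bears a hydrogen, N8 belongs to a fused ring and C1 bears a hydrogen. Going through the plane brings N8 of case A past C5 and C1 past C4. The twist about C7-C3 of case A is about 45° in the first minimum, 0° in the transition structure and about 45° in the second minimum. Where N8 of case A passes C5, N6···H5 closes to 2.01 Å at the transition state.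

Next comes case B, `n1c([c:13]2n(nc1)c([C@@H]1O[C@@H]([C@@H](O)[C@H]1O)CO)[cH:9][c:12]2-[c:14]1[c:10](ccc[cH:16]1)[F:15])N`. C12 lies in the pyrrole ring of a fused system, and C14 lies in a benzene ring. A sugar ring with its hydroxyl groups sits on the carbon beside C9, and an amino group sits on the far ring. Around C14-C12 of case B, C13 belongs to a fused ring, C9 bears a hydrogen, C10 bears a fluorine and C16 bears a hydrogen. Going through the plane brings C10 of case B past C9 and C16 past C13. In the first minimum the twist of one ring against the other of case B is about 55°, at the transition state 20°, in the second minimum about 55°. On the edge where C10 of case B faces C9, the closest contact at the transition state is F15···H9 at 2.13 Å.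

Last comes case C, `N(c1ccc(Oc2c3c(n(C)cc3)ncc2)c(F)c1)C(=O)c1[cH:18][n:21](-[c:23]2[cH:22]cc(c[c:20]2F)Br)[c:24]2c(ccc[cH:19]2)c1=O`. N21 is the ring nitrogen of a quinolone, and C23 lies in a benzene ring that also carries a bromine. Here the axis runs from nitrogen to carbon. The quinolone carries an amide on the carbon beside C18, and the amide leads through a fluorinated benzene ring and an ether oxygen to a methylated azaindole. Around N21-C23 of case C, C24 belongs to a fused ring, C18 bears a hydrogen, C20 bears a fluorine and C22 bears a hydrogen. Going through the plane brings C24 of case C past C22 and C18 past C20. The twist about N21-C23 of case C is about 90° in the first minimum, 12° at the saddle and about 85° in the second minimum. Where C24 of case C passes C22, H19···H22 closes to 1.84 Å at the saddle.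

The axes are read and their neighbours are named. How do the barriers rank? The scale is gas-phase electronic energy, from the first minimum. The first profile gives a saddle point 3.7 kcal/mol above the start for case A. The next profiles give a 12.8 kcal/mol barrier for case B and a barrier of 19.1 kcal/mol for case C. Each barrier comes from one starting conformer only. End minus start of case A comes to 0.2 kcal/mol, and the two count as level. The end minus the start of case B is 0.3 kcal/mol, too little to call one the lower. End minus start of case C is 0.0 kcal/mol, too little to call one the lower. Ranked by rising barrier: case A, case B, case C. I hold that order as the answer to my question. These molecules differ in more than the groups beside the axis. I keep that beside the order whenever I read it. Each molecule has one computed saddle point here, and more may exist. That marks the extent of my search. The potential was trained to match ωB97M-V with def2-TZVPD.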